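Bonds to make and break, by atom label: start from `C[C@]1(C(F)(F)F)C[C@@H:3]2[N:7]=[N:5][C@H:8]1[CH:2]=[N:9]2>>C[C@]1(C(F)(F)F)C[CH:3]=[N:9][CH:2]=[CH:8]1.[N:5]#[N:7]`. As drawn, from left to right, this step is a retro-Diels-Alder loss of dinitrogen from the bicyclic adduct of an azine and an alkene. C8-N5 and N7-C3 break. No bond forms between atoms that were apart: every bond among the labelled atoms on the product side joins a pair already bonded in the reactant. The reactant is a bicycle, with two bridgehead carbons joined by three bridges of two atoms each. C3 and C8 are those bridgeheads. One bridge is N5 and N7, joined by a double bond, with N5 on C8 and N7 on C3. The second is C2 and N9, with C2 on C8 and N9 on C3, and N9-C2 is drawn double. The third runs from C3 through a methylene to the ring carbon on C8 that carries a methyl and a trifluoromethyl group. C3 and C8 each carry one hydrogen and are drawn as stereocentres in the reactant. The product side holds two molecules. One is dinitrogen, with N5 and N7 joined by a triple bond. The other is a monocycle of six ring atoms, one of them nitrogen. In it, C3-N9 and C8-C2 each rise to a double bond, and N9-C2 drops to a single bond. The geometries come from B3LYP-D3(BJ)/def2-SVP and stay the same at both levels; a reaction energy is the difference between the separate, relaxed molecules of the two sides; the comparison is of electronic energies in the gas phase. This step's reaction energy is -32.3 kcal/mol at B3LYP-D3(BJ)/def2-SVP and -35.7 kcal/mol at ωB97M-V/def2-TZVP: the reaction energy shifts by -3.4 kcal/mol. Within the class, over 538 counted steps, the shift has a median of -3.1 kcal/mol, eight of ten from -3.6 kcal/mol to -2.4 kcal/mol; this step is among those counted and lies inside that span. For a further step of this class, the reaction energy at ωB97M-V/def2-TZVP is estimated as the one at B3LYP-D3(BJ)/def2-SVP less 3.1 kcal/mol, allowing 0.7 kcal/mol, that span's farthest reach from its median; what the margin covers is the shift's spread among the counted steps, not the error of either level. Applied to this step, the rule turns -32.3 kcal/mol into -35.4 kcal/mol (less 3.1 kcal/mol), where ωB97M-V/def2-TZVP gives -35.7 kcal/mol, 0.3 kcal/mol away, inside the margin.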